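`CC(=O)OCC[CH2:3][C:6](=O)[CH:4]=[N+:5]=[N-:1]`

As drawn, the reacting atoms sit at one end of an open chain: the carbonyl carbon C6 has the methylene carbon C3 on one side and the diazo carbon C4 on the other, and C4 bears one hydrogen. The reaction is `CC(=O)OCC[CH2:3][C:6](=O)[CH:4]=[N+:5]=[N-:1]>>CC(=O)OCC[CH2:3][CH:4]=[C:6]=O.[N:5]#[N:1]`. The step drawn here, read from left to right, is a Wolff rearrangement.

The reactant is a diazo ketone that also carries an ester group. Its diazo unit runs from C4 through N5 to the terminal nitrogen N1, with a formal positive charge on N5 and a formal negative charge on N1. C3 is the last of three methylene carbons in the chain, and the other end of that chain is joined to the single-bonded oxygen of an acetate ester group. None of the ester's atoms carries a label, and none of its bonds changes. The oxygen on C6 also keeps its double bond to that carbon on both sides of the arrow.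

Two bonds break and one forms. C3-C6 breaks, and C3-C4 forms as the new bond, so the methylene carbon C3 moves from the carbonyl carbon to the neighbouring carbon and keeps its two hydrogens. C4-N5 breaks as well, which leaves N5 and N1 as a separate molecule, dinitrogen, `[N:5]#[N:1]`, in which N5-N1 is a triple bond where the reactant has a double one. C6-C4 rises to a double bond. The organic product, `CC(=O)OCC[CH2:3][CH:4]=[C:6]=O`, is a ketene: C4 bears C3 and its hydrogen, C6 bears the oxygen and no other substituent, and neither product carries a formal charge.

Geometries from B3LYP-D3(BJ)/def2-SVP; on them electronic energies in the gas phase, barriers from the reactant at its lowest located minimum. From B3LYP/def2-SVP to B3LYP-D3(BJ)/def2-SVP this step's barrier goes from 42.9 kcal/mol to 43.1 kcal/mol: by +0.2 kcal/mol. Of its class 103 steps are computed alike: for them that move has a median of 0.0 kcal/mol, and eight of ten lie between -0.7 kcal/mol and +0.7 kcal/mol: this step lies inside that span. The class's median move, 0.0 kcal/mol, is small: what counts on a next step of this class computed alike is the allowance: the barrier at B3LYP/def2-SVP with the median added came within 0.7 kcal/mol of the barrier at B3LYP-D3(BJ)/def2-SVP in eight of ten or more of these steps. This step's own sum, 42.9 kcal/mol, misses its barrier at B3LYP-D3(BJ)/def2-SVP by 0.2 kcal/mol: within the allowance; without the median added the miss is 0.2 kcal/mol; this step is itself among the 103 steps counted. B3LYP-D3(BJ)/def2-SVP puts this step's barrier too high: on the same geometries ωB97M-V/def2-TZVP gives 32.7 kcal/mol.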